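`CC1(C(=O)C(F)(F)F)CC[C:7](=[O+:9][O-:1])[CH2:4]C1`

I have to make H4-O1 and break H4-C4. The step as drawn is `CC1(C(=O)C(F)(F)F)CC[C:7](=[O+:9][O-:1])[CH2:4]C1>>C[C@@]1(C(=O)C(F)(F)F)CC[C:7]([O:9][OH:1])=[CH:4]C1`. I read the reactant atom by atom. The ring is six-membered. C7 is a ring carbon with no hydrogen, and it carries O9 by a double bond. O9 carries O1, which is the end oxygen. O9 is drawn with a plus sign and O1 with a minus sign. C4 is a ring neighbour of C7, and it holds two hydrogens, H4 among them. The other ring neighbour of C7 is also a methylene carbon, and the drawing leaves it alone. O1 is joined to C4 through O9 and C7. The ring carbon opposite C7 carries a methyl group and a trifluoroacetyl group, and the drawing leaves both groups alone.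

Now the product, in the same way. The former H4 sits on O1. O9 still links C7 and O1. C4-C7 rises to a double bond. C7-O9 drops to a single bond. The plus and minus signs are gone. C4 keeps one hydrogen, and C7 has O9 as its single atom outside the ring. One bond forms and one bond breaks, both at H4. I commit to that bookkeeping and move on.

As drawn, from left to right, this step is a 1,4-shift of a hydrogen from the syn alkyl group of a carbonyl oxide to its end oxygen.

I fix my terms for the path now. The level is B3LYP-D3(BJ)/def2-SVP in the gas phase, the energies are given in electronic energy and a barrier is counted from the minimum at the reactant end of the path, unless something else is named. Charges are IAO charges and bond orders are Wiberg bond orders in the IAO basis.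

I follow the path from the reactant end. My eye stays on H4 and on its two partners, C4 and O1. At 4% of the stretch of the path in which the bonds change, the electronic energy at B3LYP-D3(BJ)/def2-SVP in the gas phase is 4.8 kcal/mol above the minimum at the reactant end of the path, with H4-O1 at 1.88 Å (bond order 0.07), H4-C4 at 1.12 Å (0.84).

Where does the transition state lie? The transition state lies at 35% of the stretch of the path in which the bonds change.

How high does it stand? The calculation gives a barrier of 14.6 kcal/mol above the minimum at the reactant end of the path, in electronic energy at B3LYP-D3(BJ)/def2-SVP in the gas phase. Beside it stands a barrier of 14.1 kcal/mol above the minimum at the reactant end of the path, in electronic energy at ωB97M-V/def2-TZVP//B3LYP-D3(BJ)/def2-SVP in the gas phase. The path runs in one stage.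

How far have H4-O1 and H4-C4 come, by bond order, at the transition state? The two forming and breaking bonds have made 42% of their change in bond order at the transition state, on average: by that measure (under 40% early, over 60% late) it is central; where it lies on the way, in per cent of the stretch, is another measure.

Which lengths does H4 have at the transition state? At 35% of the stretch of the path in which the bonds change, the electronic energy at B3LYP-D3(BJ)/def2-SVP in the gas phase is 14.6 kcal/mol above the minimum at the reactant end of the path, with H4-O1 at 1.37 Å (bond order 0.36), H4-C4 at 1.34 Å (0.50).

I pass the saddle point and look at H4-O1 and H4-C4 again. At 96% of the stretch of the path in which the bonds change, the electronic energy at B3LYP-D3(BJ)/def2-SVP in the gas phase is 10.3 kcal/mol below the minimum at the reactant end of the path, with H4-O1 at 0.98 Å (bond order 0.81), H4-C4 at 2.02 Å (0.05). From the point at 96% of that stretch the energy has 8.9 kcal/mol yet to fall to the minimum at the product end of the path. The step has a reaction energy of -19.2 kcal/mol between the minima at the two ends of the path, in electronic energy at B3LYP-D3(BJ)/def2-SVP in the gas phase.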